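`FC(F)(F)[C:5]#[N+:1][O-:6].COC[C:4](C(F)F)=[O:2]>>COC[C@@:4]1(C(F)F)[O:6][N:1]=[C:5](C(F)(F)F)[O:2]1`

`[CH:5]#[N+:1][O-:6].COC[C:4](C(F)F)=[O:2]>>COC[C@@:4]1(C(F)F)[O:6][N:1]=[CH:5][O:2]1`

The two reactions shown share their class: either one, taken from left to right as drawn, is a 1,3-dipolar cycloaddition of a nitrile oxide to a carbonyl group.

The trifluoromethyl member carries a trifluoromethyl group on C5 where the hydrogen member carries a hydrogen atom; this is the single change between the two reactions. Two molecules stand on the left-hand side of each reaction. One is the nitrile oxide, a chain of C5, N1 and O6 with a triple bond between C5 and N1, a formal positive charge on N1 and a formal negative charge on O6. The other, the same molecule in both members, is a carbonyl compound: C4 is doubly bonded to O2 and bears a difluoromethyl group and a methoxymethyl group. One neutral molecule stands on the right-hand side, with a five-membered ring of C4, O6, N1, C5 and O2. Two bonds are new there: C5-O2 and O6-C4. The triple bond C5-N1 has become a double bond, O2-C4 drops to a single bond, and the two formal charges are gone. The changed group is bonded to C5 on both sides, directly on an atom whose bonds change. On the left-hand side, C5 is the end of the chain; on the right-hand side, it is the ring carbon between N1 and O2. C4 and O6 stand two bonds away from C5 in the ring.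

A reaction energy is, for both members, the difference between the separate, relaxed molecules of the two sides, left-hand side subtracted from right-hand side; two reaction energies within 1.0 kcal/mol of each other are too close to call; otherwise the more negative one is named as the lower; reactants and products keep their gas-phase structures, and the solvent model is applied to these in a single-point calculation; neither the kind of energy nor the level changes: each number is an electronic reaction energy at B3LYP-D3(BJ)/def2-SVP.

The trifluoromethyl member's reaction energy in the gas phase amounts to -37.1 kcal/mol, the hydrogen member's to -35.8 kcal/mol; the two differ by 1.3 kcal/mol, with the trifluoromethyl member the lower.

For the reaction energy in a conductor-like polarizable continuum model of acetonitrile the calculation returns -35.2 kcal/mol for the trifluoromethyl member and -33.2 kcal/mol for the hydrogen member; the difference comes to 2.0 kcal/mol, and the lower value belongs to the trifluoromethyl member.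

The difference, the hydrogen member's reaction energy less the trifluoromethyl member's, is what a formal exchange would cost or give: the hydrogen member's reaction forwards together with the trifluoromethyl member's backwards.

Putting the conductor-like model of acetonitrile in place of the gas phase shifts the trifluoromethyl member's reaction energy by +1.9 kcal/mol and the hydrogen member's by +2.6 kcal/mol; the difference between the two changes by 0.7 kcal/mol, from +1.3 kcal/mol to +2.0 kcal/mol.

For 42 counted pairs from 42 reactions of the class, a reaction energy shifts by 2.7 kcal/mol in the median, a difference by 0.4 kcal/mol (sizes only); eight in ten differences change by 0.7 kcal/mol at most; of 40 pairs with a lower member in the gas phase, that member is still the lower in the conductor-like model of acetonitrile in 37, the other one in none, and the call is too close in 3; this pair was itself counted for the class.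

If a pair is a new one of this class, the difference in the conductor-like model of acetonitrile can be put equal to the one in the gas phase, a rule that is off by 0.7 kcal/mol or less eight times out of ten; in 37 of the 40 ranked pairs the lower member stays the same; a difference changes by 0.4 kcal/mol in the median, a reaction energy on its own shifts by 2.7 kcal/mol: at least twice as much; agreement between the two settings is counted; the accuracy of the continuum model is a separate matter.

Held against that rule, this pair's difference changes by 0.7 kcal/mol, within the rule's 0.7 kcal/mol; the trifluoromethyl member stays the lower member, in the gas phase and in the conductor-like model of acetonitrile.

How often such an estimate holds was counted on some computed cases of the class; for further cases it may hold less often.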